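Bonds to sort out in `CC(C)O/C=[C:1]1\[CH2:4][C:9](=O)[O:3]1>>CC(C)OC=[C:1]=[O:3].O=[C:9]=[CH2:4]`: C4-C1 and C9-O3 break, and the one ring comes apart into two molecules. The reactant is a four-membered cyclic ester, its ring made of C1, C4, C9 and O3. C9 is the carbonyl carbon, with its outer oxygen, and sits between C4 and the ring oxygen O3. C4 is a methylene carbon with two hydrogens and no other group, sitting between C9 and C1. C1 has no hydrogen: inside the ring it is joined to C4 and O3, and outside the ring it has a double bond to a carbon that carries one hydrogen and an isopropoxy group. That group is the only substituent in the molecule, and it stands one carbon away from C1, attached through its ether oxygen. On the product side, O3-C1 rises to a double bond, which gives C1 two double bonds, one to O3 and one to the outer carbon, in isopropoxyketene. C4-C9 rises to a double bond, and C9 now bears two double bonds, one to C4 and one to its carbonyl oxygen, in the parent ketene.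

This reaction's class has a card (a summary in numbers, counted over reactions of one class), which rests on 54 reactions of our own computing; each is, as drawn, a [2+2] cycloreversion of a 4-alkylidene beta-lactone to two ketenes; these reactions all start from a beta-lactone with no group at position 3 and an exocyclic double bond at position 4 whose outer carbon bears either one group or methyl and a second group, a 4-isopropylidene beta-lactone with one group at position 3, or a 4-methylene beta-lactone with methyl and a second group at position 3. At ωB97M-V/def2-TZVP//B3LYP-D3(BJ)/def2-SVP in the gas phase, all energies are electronic; a barrier counts from the minimum at the reactant end of the path. Half of the card's barriers lie under 49.7 kcal/mol, half over it; the middle eight tenths reach from 45.1 kcal/mol to 54.1 kcal/mol. The card checks itself: one member is left out and estimated by the median of the rest, and so each in turn; the mean miss is 2.6 kcal/mol, and 52% of the members are met within two kcal/mol. The other members' median gives this reaction 49.6 kcal/mol. This reaction's own calculation finds a barrier of 52.2 kcal/mol. Among the card's barriers this one lies inside the span that holds eight of ten. The estimate came out 2.6 kcal/mol too low, a miss about as large as the card's mean error of 2.6 kcal/mol. At the saddle point, for C4-C1 the card's middle eight tenths run from 1.61 Å to 1.77 Å, the card's estimate is 1.65 Å, the calculated length 1.60 Å; for C9-O3 the card's middle eight tenths run from 2.32 Å to 2.46 Å, the card's estimate is 2.41 Å, the calculated length 2.43 Å.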